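Two molecules meet, and nothing in the way they are drawn says which end goes where. The three-atom partner is `N#C[C:5]#[N+:7][O-:1]`: a carbon C5 that carries a cyano group, then N7 with a formal positive charge, then O1 with a formal negative charge. The alkene partner is `C/[CH:3]=[CH:8]\C#N`: C3 carries a methyl group and C8 carries a cyano group. The ends of the first partner, C5 and O1, can each be joined to either alkene carbon, and that is the fork.

On the cyano-bearing carbon at carbon path, `N#C[C:5]#[N+:7][O-:1].C/[CH:3]=[CH:8]\C#N>>C[C@@H:3]1[O:1][N:7]=[C:5](C#N)[C@@H:8]1C#N`, the new bonds are C5-C8 and O1-C3. On the cyano-bearing carbon at oxygen path, `N#C[C:5]#[N+:7][O-:1].C/[CH:3]=[CH:8]\C#N>>C[C@@H:3]1[C:5](C#N)=[N:7][O:1][C@@H:8]1C#N`, the new bonds are C5-C3 and O1-C8. In both cases the product is a five-membered ring, and the alkene double bond is drawn as a single bond in it and the C5-N7 triple bond as a double bond. The products are `C[C@@H]1ON=C(C#N)[C@@H]1C#N` and `C[C@@H]1C(C#N)=NO[C@@H]1C#N`.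

What has to be known before anything can be said about the fork? How close do the partners stand at each saddle point? How far has the bonding come there, and how evenly is the change spread over the bonds? How high is each barrier from the common starting point? How much energy does each ring closure give back?

Distances are the plainest thing to ask for. In each path the reacting atoms form a ring of five atoms at the saddle point. The optimised structure of one has C5-C8 at 2.24 Å and O1-C3 at 2.25 Å at the transition state of the cyano-bearing carbon at carbon path. Its rival has C5-C3 at 2.15 Å and O1-C8 at 2.40 Å at the transition state of the cyano-bearing carbon at oxygen path.

A distance is a poor witness on its own when the two new bonds are of different kinds. Bond orders are the next thing to ask for, and their meaning must be fixed beforehand: the bond orders are of Wiberg's kind, in the IAO basis, at B3LYP-D3(BJ)/def2-SVP. On that measure, the mean share of their change in bond order that the two forming bonds have made at the transition state of the cyano-bearing carbon at oxygen path, 27%, and that at the transition state of the cyano-bearing carbon at carbon path, 28%, are about the same. As for the place of the saddle points along the way, the transition state is early in both paths.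

How evenly do the bonds change? One number per path speaks to this, and the synchronicity at the transition state of the cyano-bearing carbon at oxygen path, 0.78, is smaller than that at the transition state of the cyano-bearing carbon at carbon path, 0.96.

Now the energies, and a sceptic wants the convention stated in advance: unless something else is named, an energy here is an electronic energy at ωB97M-V/def2-TZVP on geometries from B3LYP-D3(BJ)/def2-SVP in the gas phase, and a barrier is counted from the separated molecules. From the common zero, the barrier in electronic energy above the separated molecules at ωB97M-V/def2-TZVP//B3LYP-D3(BJ)/def2-SVP in the gas phase on the cyano-bearing carbon at oxygen path, 15.7 kcal/mol, and that on the cyano-bearing carbon at carbon path, 14.9 kcal/mol, are about the same. What lies at the end of each path? For the two ring closures, the reaction energy in electronic energy between the separate, relaxed molecules of the two sides at ωB97M-V/def2-TZVP//B3LYP-D3(BJ)/def2-SVP in the gas phase on the cyano-bearing carbon at carbon path, -45.1 kcal/mol, is lower than that on the cyano-bearing carbon at oxygen path, -43.4 kcal/mol.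

How far does the comparison of barriers hang on the method? At the level of the geometries themselves, the barrier in electronic energy above the separated molecules at B3LYP-D3(BJ)/def2-SVP in the gas phase on the cyano-bearing carbon at oxygen path, 11.8 kcal/mol, and that on the cyano-bearing carbon at carbon path, 12.2 kcal/mol, are about the same.

That leaves the gap itself: the barrier in electronic energy above the separated molecules at ωB97M-V/def2-TZVP//B3LYP-D3(BJ)/def2-SVP in the gas phase of the cyano-bearing carbon at carbon path and that of the cyano-bearing carbon at oxygen path lie 0.8 kcal/mol apart, which counts as about the same. On the question of the fork, the cyano-bearing carbon at carbon path and the cyano-bearing carbon at oxygen path lie too close to name a winner.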